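Look at `[H]/N=[C:5](/[N:2]=[N:3]/O)[CH3:7]` next to `N=[C:5]=[N:2][N:3](O)[CH3:7]` and ask yourself what the forecaster asked. What kind of step is this? The forecaster thought at once of a methyl group shifting from one terminus of a three-atom span to the other. You can read the bare facts off the drawings yourself. In the reactant the methyl carbon C7 is bonded to C5. In the product it is bonded to N3, the nitrogen that carries the hydroxyl group. C7-C5 breaks and C7-N3 forms. The reacting atoms C7, C5, N2 and N3 make up a ring of four atoms at the saddle point.

How did the reasoning go on? The forecaster reasoned that a saturated migrating carbon has neither a lone pair nor a pi orbital to steer its own transfer. It would therefore have to bridge both termini at once in an orbitally disfavoured arrangement, and the forecaster expected a very costly step for that reason. The forecaster thought that the imino nitrogen next to C5 and the hydroxyl-bearing N3 might support some developing charge separation. That support, it reasoned, would trim the cost and should leave the basic penalty in place. What about the shape of the saddle point? The forecaster judged that reactant and product should be close in energy. It concluded that the transition state should be central, with both partial bonds to C7 stretched to a like degree. The breaking bond was expected to be slightly longer than the forming one.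

Now set the saddle point beside the two drawings. The calculation gives 2.14 Å for C7-N3 and 2.24 Å for C7-C5 at the transition state. Distances are one measure, and you want a second one. A word on definitions: the charges are IAO charges and the bond orders are of Wiberg's kind, in the IAO basis, at B3LYP-D3(BJ)/def2-SVP on the data set's geometries. With these the calculation gives a C7-N3 bond order of 0.43 at the transition state and a C7-C5 bond order of 0.34. On how far each has come: C7-N3 has made 43% of its change in bond order, and C7-C5 has made 67% of its change in bond order. On the two compared: C7-C5 is further along than C7-N3 at the transition state. What of the two bonds in the ring that the methyl group does not touch? There the calculation gives a C5-N2 bond order of 1.47 at the transition state and an N3-N2 bond order of 1.28. For the pair of bonds to C7: on average the two forming and breaking bonds stand at 55% of their change in bond order.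

How high is the saddle point? Before any energy you need the convention: unless something else is named, an energy here is an electronic energy at B3LYP-D3/TZVP in the gas phase, and a barrier is counted from the reactant as the data set optimised it on its own. The energies are the RGD1 data set's own, at B3LYP-D3/TZVP; the set assigned the saddle point to this reaction with a trained classifier and reports no path followed from it at a DFT level; bond orders and charges are ours, at B3LYP-D3(BJ)/def2-SVP on the data set's geometries. For the forward direction the calculation gives a barrier of 86.3 kcal/mol in electronic energy at B3LYP-D3/TZVP in the gas phase (above the reactant as the data set optimised it on its own). Between the two sides it gives a reaction energy of 16.3 kcal/mol in electronic energy at B3LYP-D3/TZVP in the gas phase (between the molecules of the two sides, each as the data set optimised it on its own). At this level the product lies further above the reactant than the forecaster expected when it judged the two close in energy. For the way back the calculation gives a reverse barrier in electronic energy at B3LYP-D3/TZVP in the gas phase (above the product as the data set optimised it on its own) that comes to 70.1 kcal/mol.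

Now go through the items one by one. On the forming bond: the blind forecast of 2.05 Å for C7-N3 at the transition state came out 0.09 Å too short, which counts as a hit. On the breaking bond: the forecast of 2.10 Å for C7-C5 came out 0.14 Å too short, which counts as a hit. On the position of the saddle point: the blind forecast that the transition state would be central holds: this is a central transition state. On the height: the blind forecast of 62.0 kcal/mol for the barrier in electronic energy at B3LYP-D3/TZVP in the gas phase (above the reactant as the data set optimised it on its own) came out 24.3 kcal/mol too low.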